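`CC(C)C[N+:8](=[CH2:5])[CH-:3][CH:4]=[C:2](C)[CH3:6]`

Which atoms take part when H6-C5 has to be made and H6-C6 has to be broken in `CC(C)C[N+:8](=[CH2:5])[CH-:3][CH:4]=[C:2](C)[CH3:6]>>CC(C)C[N:8]([CH3:5])/[CH:3]=[CH:4]\[C:2](C)=[CH2:6]`? As drawn, from left to right, this step is a [1,6] shift of hydrogen from a methyl group, cis to the dipole on the far carbon of the vinyl group, to the methylene end of a vinyl azomethine ylide, giving an N-methyl-1-aminodiene. The reactant has a formal positive charge on N8 and a formal negative charge on C3. N8 bears the isobutyl group and is joined to C5 by a double bond and to C3 by a single bond. C5 is a methylene carbon with two hydrogens, and C3 bears one hydrogen. C3 is singly bonded to C4, which bears one hydrogen and is joined by a double bond to C2. C2 carries two methyl groups, and C6 is the methyl carbon that bears H6. The atoms C6, C2, C4, C3, N8 and C5 form an open chain, with H6 bonded at one end and the new H6-C5 bond at the other. In the product, C5 is a methyl carbon on N8, and N8-C5 drops to a single bond. N8 and C3 carry no formal charge. C4-C3 rises to a double bond, C2-C4 drops to a single bond and C6-C2 rises to a double bond. C6 is now a methylene end, and C2 bears one methyl group. The two barriers are taken from the reactant at its lowest located minimum; one level serves throughout, B3LYP-D3(BJ)/def2-SVP in the gas phase, for geometries and harmonic frequencies too; in this class one molecule passes through the saddle point. No vibration is ever at rest; what all of them keep at absolute zero is the zero-point energy, and its change enters the barrier. For this step the calculation gives 7.3 kcal/mol in electronic energy and 5.6 kcal/mol with zero-point energy: its correction is -1.7 kcal/mol. -1.6 kcal/mol is the median correction over 127 of the class's steps, and -2.1 kcal/mol to -1.2 kcal/mol holds four in five of them; the step told here lies inside that range. The electronic barrier of a further step, lowered by 1.6 kcal/mol, estimates the barrier with zero-point energy; the margin, 0.5 kcal/mol, was enough for at least four in five counted steps. Applied here the rule yields 5.7 kcal/mol, the calculation 5.6 kcal/mol; that leaves 0.1 kcal/mol, which is inside the margin.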